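The bonds to be made and broken stand in the labelled reaction `C[N+:5](C)([CH2-:6])[CH2:9][CH2:2]C1CC1>>C[N:5](C)[CH3:6].C1CC1[CH:2]=[CH2:9]`: H2-C6 forms, H2-C2 breaks and C9-N5 breaks. As drawn, from left to right, this step is an alpha',beta elimination of a free ammonium ylide over five centres, the ylide carbon taking the beta hydrogen, giving an alkene and a tertiary amine. The left side holds one molecule, `[CH2-:6][N+:5](C)(C)[CH2:9][CH2:2]C1CC1`, neutral overall with two formal charges: a positive charge on N5 and a negative charge on C6, the methylene carbon bonded to N5. A two-carbon chain joins N5 through C9 to C2, and C2 bears a cyclopropyl ring. N5 also carries two methyl groups. The right side holds two molecules: trimethylamine, `C[N:5](C)[CH3:6]`, and vinylcyclopropane, `[CH2:9]=[CH:2]C1CC1`. H2 stands on C2 on the left and on C6 on the right. The new bond is H2-C6, which makes C6 a methyl carbon of the amine. H2-C2 breaks, and C9-N5 breaks as well, which separates the chain from the nitrogen. C2-C9 rises to a double bond, the vinyl group on the cyclopropyl ring. N5 is a neutral amine nitrogen on the right, and C6 bears no formal charge there.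

For both reaction energies the reactant side's energy is taken off the product side's: a difference between the separate, relaxed molecules of the two sides; energies, geometries and harmonic frequencies alike come from B3LYP-D3(BJ)/def2-SVP, gas phase; throughout this class one molecule becomes two; each species counts as an ideal gas at 1 atm, 298.15 K. This step has an electronic reaction energy of -41.7 kcal/mol; in free energy it stands at -56.4 kcal/mol: a correction of -14.7 kcal/mol. The entropy term alone comes to -12.4 kcal/mol: two molecules move and turn freely where one did, and what was vibration is now free motion; zero-point energy and thermal enthalpy make up the other -2.3 kcal/mol of the correction. Taking every class together, over 8,144 computed steps in which one molecule becomes two, none larger than 24 non-hydrogen atoms, -15.1 kcal/mol is the median correction, and from -17.1 kcal/mol to -13.3 kcal/mol lie four in five; where no class is known, take 15.1 kcal/mol off the electronic reaction energy and keep a margin of 2.0 kcal/mol. The margin is too narrow for some kinds of splitting, though, which take off about 18 kcal/mol. The 34 steps counted for this class have their median correction at -14.8 kcal/mol, and four in five of the corrections lie between -15.4 kcal/mol and -14.6 kcal/mol; this step's own correction lies inside that range. With the class known, take 14.8 kcal/mol off a further step's electronic reaction energy to get the one in free energy, with a margin of 0.6 kcal/mol, that range's farthest reach from its median; both margins are on the correction between the two kinds of energy, neither on the level's own error. Here the rule by the count of molecules yields -56.8 kcal/mol and the calculation -56.4 kcal/mol: a gap of 0.4 kcal/mol, inside that rule's margin of 2.0 kcal/mol. By the class's rule the estimate is -41.7 kcal/mol less 14.8 kcal/mol, or -56.5 kcal/mol: a gap of 0.1 kcal/mol to the computed -56.4 kcal/mol, inside that rule's margin of 0.6 kcal/mol; the nearer estimate is the class's.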